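`CCC[C:4]#[N+:1][S-:7].C1C[C:3](=[O:5])CCO1`

A propyl chain sits on C4 and two ring methylene groups sit on C3 in the step `CCC[C:4]#[N+:1][S-:7].C1C[C:3](=[O:5])CCO1>>CCC[C:4]1=[N:1][S:7][O:5][C:3]12CCOCC2`.

As drawn, from left to right, this step is a 1,3-dipolar cycloaddition of a nitrile sulfide to a carbonyl group.

This way round is one of two ways in which these two partners could add; calculation alone does not settle which way such partners take in an experiment.

What are the two molecules? In `CCC[C:4]#[N+:1][S-:7]`, the nitrile sulfide, C4 is triple-bonded to N1, and N1 is bonded to the terminal S7. N1 carries the formal plus charge and S7 the formal minus charge. The partner `[O:5]=[C:3]1CCOCC1` is a ketone in a six-membered ring of five carbons and one oxygen. C3 is its carbonyl carbon, double-bonded to O5, and two methylene groups lie on each side between C3 and the ring oxygen.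

Which bonds change? Two bonds form. C4-C3 joins the nitrile carbon to the carbonyl carbon, and S7-O5 joins the terminal sulfur to the carbonyl oxygen. C3-O5 drops to a single bond. C4-N1, drawn triple in the nitrile sulfide, is drawn double in the product.

What is new in the product? `CCC[C:4]1=[N:1][S:7][O:5][C:3]12CCOCC2` holds a five-membered ring of C4, N1, S7, O5 and C3, and the drawing carries formal charges on none of these atoms. S7 now bears N1 and O5. C3 now bears O5, C4 and its two methylene groups, and it is the spiro atom shared by the new ring and the six-membered ring.

In this class two molecules meet at the saddle point; level, geometries and harmonic frequencies: B3LYP-D3(BJ)/def2-SVP; ideal gases, 298.15 K, 1 atm each; barriers count from the separated molecules. A Gibbs free energy of activation adds to the electronic barrier the changes in zero-point energy, thermal enthalpy and, times minus the temperature, entropy. In free energy the barrier of this step reads 30.8 kcal/mol, in electronic energy 16.5 kcal/mol: they differ by the correction, +14.3 kcal/mol. Two molecules become one unit at the saddle point, so free motion turns into vibration: the entropy term alone comes to +14.0 kcal/mol. +13.8 kcal/mol is the median correction over 52 of the class's steps, and +12.3 kcal/mol to +15.1 kcal/mol holds four in five of them; the step told here lies inside that range. The class's lesson for a further step: electronic barrier plus 13.8 kcal/mol for the barrier in free energy; a margin of 1.5 kcal/mol covered at least four in five counted steps. Applied here the rule yields 30.3 kcal/mol, the calculation 30.8 kcal/mol; that leaves 0.5 kcal/mol, which is inside the margin.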